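Start with me at the reactant end of the path, class, with the four-membered ring closed: `CO[C@H:2]1[CH2:9][C:6](c2ccccc2)=[N:5]1`. Walk around that ring and you meet C2, C9, C6 and N5. What sits where? C2 carries a methoxy group and one hydrogen, C9 is a methylene carbon with two hydrogens, C6 carries the phenyl ring, and N5 carries nothing beyond its two ring bonds. C6 and N5 share the one double bond of the ring. Now look across the arrow at `CO/[CH:2]=[N:5]/[C:6](c1ccccc1)=[CH2:9]`. You see an open chain there, running from C9 through C6 and N5 to C2, with the methoxy group on C2 and the phenyl ring on C6. As drawn, from left to right, this step is a four-electron ring opening of a 1-azetine.

What has to change between the two drawings? Compare them bond by bond. C9-C2 breaks, so the ring opens. C9-C6 rises to a double bond. N5-C2 rises to a double bond. C6-N5 drops to a single bond. That makes one bond lost and three bonds that change their order.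

You will want two conventions in hand for the walk along the path. Energies are given in electronic energy at B3LYP-D3(BJ)/def2-SVP in the gas phase, unless something else is named, and a barrier is counted from the minimum at the reactant end of the path. Also, by bond order is meant the Wiberg bond order in the IAO basis, by charge the IAO charge.

Let us keep our eyes on C9 and C2, the two atoms whose bond is lost. Here is our stop on the way up for C9-C2. 26% into the stretch of the path in which the bonds change, the electronic energy at B3LYP-D3(BJ)/def2-SVP in the gas phase stands at 17.8 kcal/mol above the minimum at the reactant end of the path; C9-C2 is 1.91 Å long (bond order 0.73).

Where does the transition state lie? The transition state comes at 41% of the stretch of the path in which the bonds change. Judged by how far the bond changes have come, the transition state is central. How high does it stand? The climb comes out as a barrier of 21.0 kcal/mol in electronic energy above the minimum at the reactant end of the path at B3LYP-D3(BJ)/def2-SVP in the gas phase. Next to it the calculation places a barrier of 23.9 kcal/mol in electronic energy above the minimum at the reactant end of the path at ωB97M-V/def2-TZVP//B3LYP-D3(BJ)/def2-SVP in the gas phase.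

Take C9-C2 alone now: where on the path does its change reach the midway mark? C9-C2 is half changed at 44% of the stretch of the path in which the bonds change. And the bonds as a group, in how many stages do they change? Along the path the bonds change in one stage.

Now go back to C9 and C2 for a second stop. 99% into the stretch of the path in which the bonds change, the electronic energy at B3LYP-D3(BJ)/def2-SVP in the gas phase stands at 2.4 kcal/mol above the minimum at the reactant end of the path; C9-C2 is 2.52 Å long (bond order 0.09). The point at 99% of that stretch is not the path's end: its energy stands 17.8 kcal/mol above the minimum at the product end of the path. The calculation gives a -15.4 kcal/mol reaction energy in electronic energy between the minima at the two ends of the path at B3LYP-D3(BJ)/def2-SVP in the gas phase.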